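Six atoms make up the ring in which the bonds change at the saddle point of `C/[CH:2]=[CH:6]/[CH:3]=[O:9].CS[CH:7]=[CH2:4]>>CS[C@@H:7]1[O:9][CH:3]=[CH:6][C@@H:2](C)[CH2:4]1`, and the transition state is exo. As drawn, from left to right, this step is a hetero-Diels-Alder reaction of a heterodiene with an alkene.

What can be read off the drawing alone? C2, which carries the methyl group, must join C4, the methylene end of the alkene: C2-C4 forms. O9 must also join C7, the carbon that carries the methylthio group: O9-C7 forms. C6-C3 rises to a double bond. C2-C6 drops to a single bond, C3-O9 drops to a single bond and C4-C7 drops to a single bond. The drawn product has a six-membered ring holding one oxygen.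

The drawing leaves the energy open. How high is the saddle point above the separated molecules? And does the answer depend on the level at which it is told? The structures come from one optimisation: the saddle point and the minima on both sides were optimised at B3LYP-D3(BJ)/def2-SVP, and every other level is a single point on those geometries.

Here the level is B3LYP-D3(BJ)/def2-SVP in the gas phase, energies are told in electronic energy and a barrier is measured from the separated molecules, save where something else is named. Computed on its own structures, the step has a 12.6 kcal/mol barrier at B3LYP-D3(BJ)/def2-SVP in the gas phase, in electronic energy, above the separated molecules. What does M06-2X/6-31G(d) say of this saddle point? Its single point yields a 16.4 kcal/mol barrier at M06-2X/6-31G(d)//B3LYP-D3(BJ)/def2-SVP in the gas phase, in electronic energy, above the separated molecules. And ωB97X-D/def2-TZVP? There the calculation arrives at a 20.9 kcal/mol barrier at ωB97X-D/def2-TZVP//B3LYP-D3(BJ)/def2-SVP in the gas phase, in electronic energy, above the separated molecules.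

What about the two ends of the path, the relaxed reactants and the relaxed product? The optimisation's own energies assign the step a -30.3 kcal/mol reaction energy at B3LYP-D3(BJ)/def2-SVP in the gas phase, in electronic energy, between the separate, relaxed molecules of the two sides. Beside it stands a -36.8 kcal/mol reaction energy at M06-2X/6-31G(d)//B3LYP-D3(BJ)/def2-SVP in the gas phase, in electronic energy, between the separate, relaxed molecules of the two sides. The remaining single point brings a -27.7 kcal/mol reaction energy at ωB97X-D/def2-TZVP//B3LYP-D3(BJ)/def2-SVP in the gas phase, in electronic energy, between the separate, relaxed molecules of the two sides.

How large is each gap in the barrier, taken against the level of the optimisation? Set against B3LYP-D3(BJ)/def2-SVP, M06-2X/6-31G(d)//B3LYP-D3(BJ)/def2-SVP raises the barrier, counted from the separated molecules, by 3.8 kcal/mol; both barriers are in electronic energy in the gas phase. For the other single point, set against B3LYP-D3(BJ)/def2-SVP, ωB97X-D/def2-TZVP//B3LYP-D3(BJ)/def2-SVP raises the barrier, counted from the separated molecules, by 8.3 kcal/mol; both barriers are in electronic energy in the gas phase.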